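In the reaction `[H]/[N:6]=[CH:2]/[O:9][CH:4]1CC1>>C1C[CH:4]1[NH:6][CH:2]=[O:9]`, O9 stands between C2 and C4, and C4 belongs to a cyclopropyl group. The class of this step gathers steps that start from one molecule, drawn from two public data sets and recomputed alike, in each of which, as here, a carbon-nitrogen bond forms, a carbon-oxygen bond breaks, a carbon-oxygen single bond becomes a double bond and a carbon-nitrogen double bond becomes a single bond. For the class it counts which bonds change and which of them share an atom, nothing else in the molecule; no member has more than 9 non-hydrogen atoms.

The reactant is the cyclopropyl ester of formimidic acid, an open chain of N6, C2 and O9 with the cyclopropyl group at its oxygen end. N6 is the imine nitrogen and bears one hydrogen. C2 bears one hydrogen as well, and its double bond runs to N6. C4 carries one hydrogen and two methylene carbons, and these three carbons make up a three-membered ring. In the step, the cyclopropyl group passes from O9 to N6, and C4 is the atom that exchanges one partner for the other. N6-C4 forms while O9-C4 breaks. C2-O9 rises to a double bond, and N6-C2 drops to a single bond. At the saddle point, the reacting atoms N6, C2, O9 and C4 form a ring of four atoms. The product is a formamide: N6 now bears the cyclopropyl group and one hydrogen, and O9 is the carbonyl oxygen on C2.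

Gas phase, electronic energies, barriers from the minimum at the reactant end of the path; the geometries come from B3LYP-D3(BJ)/def2-SVP. This step's barrier reads 58.4 kcal/mol at B3LYP-D3(BJ)/def2-SVP and 62.2 kcal/mol at ωB97M-V/def2-TZVP, a move by +3.8 kcal/mol. Among the 50 steps of its class computed alike the median move is +1.5 kcal/mol; between +0.1 kcal/mol and +4.7 kcal/mol lie eight of ten: this step lies inside that span. Here the allowance outweighs the class's median move, +1.5 kcal/mol; the barrier at ωB97M-V/def2-TZVP of a next step computed alike is estimated by its barrier at B3LYP-D3(BJ)/def2-SVP with the class's median added, give or take 3.2 kcal/mol: the sum lay that near in eight of ten or more of the steps counted. Taken as it is, this step's barrier at B3LYP-D3(BJ)/def2-SVP misses the one at ωB97M-V/def2-TZVP by 3.8 kcal/mol; the class's median added gives a sum of 59.9 kcal/mol, 2.3 kcal/mol away: within the allowance. This step belongs to the 50 steps counted.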